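Here is the problem for the whiteboard. We take the reaction `C=C(C)[CH:6]=[O:7].[CH3:3][CH2:5][CH3:1]>>[CH2:3]=[CH2:5].C=C(C)[CH:6]([OH:7])[CH3:1]`. The level is B3LYP-D3(BJ)/def2-SVP in the gas phase and the energies are given in electronic energy, unless something else is named; a barrier is counted from the separated molecules. How high is the barrier, and where along the way from reactants to products does the transition state stand?

Let us begin with the names: partner A is `[CH3:3][CH2:5][CH3:1]`, which bears C1, H3, C3 and C5, and partner B is `C=C(C)[CH:6]=[O:7]`, which bears C6 and O7. Now we read the drawn structures. Partner A has a chain of three carbons, C3, C5 and C1, and H3 sits on C3. Partner B has a formyl group, C6 and O7, attached to an isopropenyl group that comes through unchanged. On the product side C3 and C5 are left alone as a two-carbon alkene, the methyl group C1 sits on C6, and the former H3 sits on O7. So C5-C1 breaks and C3-H3 breaks, while C1-C6 forms and H3-O7 forms. C5-C3 rises to a double bond and C6-O7 drops to a single bond. The atoms involved are C1, C5, C3, H3, O7 and C6, and at the transition state the reacting atoms form a ring of six.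

Does all this happen in one go? In the calculation, the path has a single stage.

What does the ring look like at the saddle point? The optimised structure has lengths of 2.24 Å for C1-C6 and 1.26 Å for H3-O7 and 2.30 Å for C5-C1 and 1.31 Å for C3-H3 at the transition state.

How far have the bonds changed there? For this we need a convention: bond orders are Wiberg bond orders in the IAO basis and charges are IAO charges. For the two new bonds, the bond order of C1-C6 at the transition state, 0.42, and that of H3-O7, 0.39, are about the same. For the two old ones, the bond order of C5-C1 at the transition state, 0.42, and that of C3-H3, 0.47, are about the same. We also find that on average the four forming and breaking bonds stand at 50% of their change in bond order at the transition state, and the structure shows a synchronicity of 0.92 at the transition state. As for the place on the path, the saddle point is central.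

Which atoms move in the mode that crosses the saddle? We get a single imaginary frequency of 1399i cm-1; in it H3-O7 makes up 50% of the stretching of the four forming and breaking bonds in the imaginary mode and C3-H3 makes up 48% of the stretching of the four forming and breaking bonds in the imaginary mode.

What remains is the height. The computed climb is a barrier in electronic energy above the separated molecules at B3LYP-D3(BJ)/def2-SVP in the gas phase that comes to 94.1 kcal/mol.

In short: a barrier of 94.1 kcal/mol in electronic energy above the separated molecules at B3LYP-D3(BJ)/def2-SVP in the gas phase; a central transition state. For steps of this kind the more reliable ωB97M-V/def2-TZVP puts the barrier about 9 kcal/mol higher than B3LYP-D3(BJ)/def2-SVP does, which would make it about 103 kcal/mol for this step.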